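The bonds to break and to make in `C[Si](C)(C)O[C@H:2]1[CH2:1][C:5](=O)[CH2:7]1>>C[Si](C)(C)O[CH:2]=[CH2:7].O=[C:5]=[CH2:1]`: C1-C2 breaks, C7-C5 breaks, C1-C5 rises to a double bond and C2-C7 rises to a double bond. Reading the left side: a four-membered ring of C1, C2, C7 and C5, with the ketone oxygen on C5 and the silyl ether oxygen on C2. C1 and C7 are the two methylene carbons, each bonded to both C2 and C5. So the ring comes apart across two opposite sides, and each half keeps one of the remaining ring bonds. C2 and C7 leave as `[CH2:7]=[CH:2]O[Si](C)(C)C`, with the silyl ether oxygen still on C2. C1 and C5 leave as `[CH2:1]=[C:5]=O`, with the ketone oxygen still on C5. All four pairs on that list are bonded in the reactant, so the step makes no bond between atoms that were apart. The step drawn here, read from left to right, is a [2+2] cycloreversion of a cyclobutanone to a ketene and an alkene.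

The saddle point and the minima on both sides were optimised at B3LYP-D3(BJ)/def2-SVP in the gas phase; every other level here is a single point on those geometries. Open questions for these notes: how high is the saddle point above the reactant, what does the reaction energy come to, and how far do both numbers differ from one level to the next? What follows is electronic energy at B3LYP-D3(BJ)/def2-SVP in the gas phase wherever nothing else is named, with each barrier counted from the reactant at its lowest located minimum.

Start with the geometry's own level. The climb to the saddle point comes out as a barrier of 38.6 kcal/mol in electronic energy above the reactant at its lowest located minimum at B3LYP-D3(BJ)/def2-SVP in the gas phase. For the whole step the calculation has a reaction energy of 24.7 kcal/mol in electronic energy between the separate, relaxed molecules of the two sides at B3LYP-D3(BJ)/def2-SVP in the gas phase.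

Now the dispersion term comes off, with the basis set unchanged. That leaves a barrier of 39.5 kcal/mol in electronic energy above the reactant at its lowest located minimum at B3LYP/def2-SVP//B3LYP-D3(BJ)/def2-SVP in the gas phase. At B3LYP-D3(BJ)/def2-SVP, in electronic energy, the D3(BJ) dispersion term moves the barrier, counted from the reactant at its lowest located minimum, by 0.9 kcal/mol, which counts as about the same. The whole step stands at a reaction energy of 19.7 kcal/mol in electronic energy between the separate, relaxed molecules of the two sides at B3LYP/def2-SVP//B3LYP-D3(BJ)/def2-SVP in the gas phase.

Next, the dispersion term goes back on and the basis set changes. Here the saddle point sits at a barrier of 35.8 kcal/mol in electronic energy above the reactant at its lowest located minimum at B3LYP-D3(BJ)/def2-TZVP//B3LYP-D3(BJ)/def2-SVP in the gas phase. Going from B3LYP-D3(BJ)/def2-SVP to B3LYP-D3(BJ)/def2-TZVP//B3LYP-D3(BJ)/def2-SVP, in electronic energy in the gas phase, lowers the barrier, counted from the reactant at its lowest located minimum, by 2.8 kcal/mol. The whole step comes to a reaction energy of 18.4 kcal/mol in electronic energy between the separate, relaxed molecules of the two sides at B3LYP-D3(BJ)/def2-TZVP//B3LYP-D3(BJ)/def2-SVP in the gas phase.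

Two further functionals remain, both on the first basis set. The first of them places the saddle point at a barrier of 43.8 kcal/mol in electronic energy above the reactant at its lowest located minimum at PBE0-D3(BJ)/def2-SVP//B3LYP-D3(BJ)/def2-SVP in the gas phase. Relative to the geometry's own level, going from B3LYP-D3(BJ)/def2-SVP to PBE0-D3(BJ)/def2-SVP//B3LYP-D3(BJ)/def2-SVP, in electronic energy in the gas phase, raises the barrier, counted from the reactant at its lowest located minimum, by 5.2 kcal/mol. Its number for the whole step is a reaction energy of 33.1 kcal/mol in electronic energy between the separate, relaxed molecules of the two sides at PBE0-D3(BJ)/def2-SVP//B3LYP-D3(BJ)/def2-SVP in the gas phase.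

The second one has a barrier of 47.2 kcal/mol in electronic energy above the reactant at its lowest located minimum at ωB97X-D/def2-SVP//B3LYP-D3(BJ)/def2-SVP in the gas phase. For the whole step it has a reaction energy of 30.9 kcal/mol in electronic energy between the separate, relaxed molecules of the two sides at ωB97X-D/def2-SVP//B3LYP-D3(BJ)/def2-SVP in the gas phase. Last line for the notes: going from B3LYP-D3(BJ)/def2-SVP to ωB97X-D/def2-SVP//B3LYP-D3(BJ)/def2-SVP, in electronic energy in the gas phase, raises the barrier, counted from the reactant at its lowest located minimum, by 8.7 kcal/mol.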